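On seeing `c1ccc([C:10]([CH:1]=[C:7]=[O:8])=[O:2])cc1.C[C:6](C(F)F)=[O:3]>>C[C@:6]1(C(F)F)[O:2][C:10](c2ccccc2)=[CH:1][C:7](=[O:8])[O:3]1` the forecaster thought of the ketene carbon C7 as the strongly electrophilic spot.

The step drawn here, read from left to right, is a [4+2] cycloaddition of an alpha-oxoketene with a carbonyl compound to a 1,3-dioxin-4-one.

Partner A is `[O:8]=[C:7]=[CH:1][C:10](=[O:2])c1ccccc1`, which bears C1, O2, C7, O8 and C10, and partner B is `C[C:6](=[O:3])C(F)F`, which bears O3 and C6. Reading the drawing: in partner A, C10 carries the phenyl group and the carbonyl oxygen O2, C1 links C10 to C7, and C7 carries O8. In partner B, C6 carries a methyl group and a difluoromethyl group, and O3 is its carbonyl oxygen. Two bonds form, O2-C6 and C7-O3, and the product holds a six-membered ring. As drawn, C10-C1 rises to a double bond, while O2-C10, C1-C7 and C6-O3 each drop to a single bond.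

The forecaster reasoned that O3 could bring its lone pair to C7 in the plane of partner A without twisting the conjugated system. It reasoned that C7-O3 should therefore lead. O2-C6 should lag, since O2 would be no strong nucleophile and C6 would have to pyramidalize. The forecaster argued that the difluoromethyl group would make C6 more receptive to O2 but would also dull the lone pair of O3. The forecaster expected the barrier to end somewhat above that of a plain aliphatic ketone. The forecaster pictured C7-O3 as already short at the transition state and O2-C6 as still long. The forecaster concluded that the transition state would be central once the two bonds were averaged.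

Now the calculation. For the energies, unless something else is named, an energy here is an electronic energy at ωB97M-V/def2-TZVP on geometries from B3LYP-D3(BJ)/def2-SVP in the gas phase, and a barrier is counted from the complex of the two partners. How high is the step? Keeping the structures of the saddle point and of the minima on both sides as B3LYP-D3(BJ)/def2-SVP gave them, the barrier in electronic energy above the complex of the two partners in the gas phase is 6.9 kcal/mol at B3LYP-D3(BJ)/def2-SVP, 7.1 kcal/mol at B3LYP-D3(BJ)/6-31G(d), 12.0 kcal/mol at M06-2X/6-311+G(d,p), 11.5 kcal/mol at ωB97X-D/6-311+G(d,p) and 10.4 kcal/mol at ωB97M-V/def2-TZVP. The blind forecast of 21.0 kcal/mol for the barrier in electronic energy above the complex of the two partners at ωB97M-V/def2-TZVP//B3LYP-D3(BJ)/def2-SVP in the gas phase lies 10.6 kcal/mol over the calculated value. Beyond the saddle point lies a reaction energy in electronic energy between the minima at the two ends of the path at ωB97M-V/def2-TZVP//B3LYP-D3(BJ)/def2-SVP in the gas phase that comes to -23.4 kcal/mol.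

What does bending each partner into its saddle-point shape cost? The electronic distortion energy of partner B at B3LYP-D3(BJ)/def2-SVP in the gas phase, 3.2 kcal/mol, is smaller than that of partner A, 11.6 kcal/mol. The two partners also feel an electronic interaction energy of -17.7 kcal/mol between the two distorted partners at the transition state at B3LYP-D3(BJ)/def2-SVP in the gas phase. Turning to the frontier orbitals, the gap from the HOMO of partner A to the LUMO of partner B at B3LYP-D3(BJ)/def2-SVP, 5.7 eV, and the gap from the HOMO of partner B to the LUMO of partner A at B3LYP-D3(BJ)/def2-SVP, 5.6 eV, are about the same.

For charges and bond orders, the charges are IAO charges and the bond orders are of Wiberg's kind, in the IAO basis, at B3LYP-D3(BJ)/def2-SVP. Charge flow is the next question. Partner A has taken up 0.03 e of charge at the transition state, and partner B has given up 0.03 e of charge at the transition state.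

Now the forming bonds themselves. The optimised structure has O2-C6 at 2.17 Å at the transition state. The forecast of 2.35 Å for O2-C6 is 0.18 Å longer than the calculated value. In the same structure the second contact comes out as C7-O3 at 2.09 Å. The forecast of 1.80 Å for C7-O3 is 0.29 Å shorter than the calculated value. The finished ring has O2-C6 at 1.43 Å at the product end of the path and C7-O3 at 1.39 Å.

What about the bonds already present? Partner A carries a C10-C1 bond order of 1.18 at the transition state, an O2-C10 bond order of 1.60 and a C1-C7 bond order of 1.47. Its ketene end has an O8-C7 bond order of 2.06, and partner B has a C6-O3 bond order of 1.67.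

How far have the new bonds come? The bond order of O2-C6 at the transition state, 0.16, and that of C7-O3, 0.20, are about the same. At the transition state, C7-O3 and O2-C6 are about equally far along. The two forming bonds have made 18% of their change in bond order on average at the transition state. The blind forecast that the transition state would be central does not hold: this is an early transition state.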